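`CC(C)(C)[S@@:5](=[O:9])[S:2][CH2:7]c1cccnc1`

On the left of the arrow, a tert-butyl group sits on S5, and S5 also carries the oxygen O9 and the sulfur S2. S2 is bonded to C7, a methylene carbon that bears a pyridine ring, and H7 is one of the two hydrogens on C7. The step as drawn is `CC(C)(C)[S@@:5](=[O:9])[S:2][CH2:7]c1cccnc1>>CC(C)(C)[S:5][OH:9].c1cncc([CH:7]=[S:2])c1`. H7-O9 forms, H7-C7 breaks and S2-S5 breaks. C7-S2 rises to a double bond, and S5-O9 drops to a single bond. At the saddle point the reacting atoms form a ring of five atoms. As drawn, from left to right, this step is a syn elimination of a thiosulfinate over five centres, giving a thiocarbonyl compound and a sulfenic acid.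

The saddle point and the minima on both sides were optimised at B3LYP-D3(BJ)/def2-SVP in the gas phase, and every other level in this discussion is a single point on those structures. How high is the barrier to this step, and how far does that number differ from level to level? What reaction energy goes with it at each level? For what follows, unless something else is named, an energy here is an electronic energy at B3LYP-D3(BJ)/def2-SVP in the gas phase and a barrier is counted from the reactant at its lowest located minimum.

The differences come first, with the levels taken in turn. The level with the basis set of the optimisation opens the series: set against B3LYP-D3(BJ)/def2-SVP, B3LYP/def2-SVP//B3LYP-D3(BJ)/def2-SVP moves the barrier, counted from the reactant at its lowest located minimum, by 0.6 kcal/mol: the two values count as about the same; both barriers are in electronic energy in the gas phase. Two levels share another basis set. For the first of these, set against B3LYP-D3(BJ)/def2-SVP, M06-2X/6-311+G(d,p)//B3LYP-D3(BJ)/def2-SVP raises the barrier, counted from the reactant at its lowest located minimum, by 3.7 kcal/mol; both barriers are in electronic energy in the gas phase. For the second, set against B3LYP-D3(BJ)/def2-SVP, ωB97X-D/6-311+G(d,p)//B3LYP-D3(BJ)/def2-SVP raises the barrier, counted from the reactant at its lowest located minimum, by 5.9 kcal/mol; both barriers are in electronic energy in the gas phase. The remaining level has a basis set of its own, and here set against B3LYP-D3(BJ)/def2-SVP, PBE0-D3(BJ)/def2-TZVP//B3LYP-D3(BJ)/def2-SVP raises the barrier, counted from the reactant at its lowest located minimum, by 6.1 kcal/mol; both barriers are in electronic energy in the gas phase.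

The barriers themselves stand in the same order, opening at the level of the optimisation with a barrier of 14.8 kcal/mol at B3LYP-D3(BJ)/def2-SVP in the gas phase, in electronic energy, above the reactant at its lowest located minimum. Next comes a barrier of 14.2 kcal/mol at B3LYP/def2-SVP//B3LYP-D3(BJ)/def2-SVP in the gas phase, in electronic energy, above the reactant at its lowest located minimum. The calculation then gives a barrier of 18.5 kcal/mol at M06-2X/6-311+G(d,p)//B3LYP-D3(BJ)/def2-SVP in the gas phase, in electronic energy, above the reactant at its lowest located minimum. Beside it stands a barrier of 20.7 kcal/mol at ωB97X-D/6-311+G(d,p)//B3LYP-D3(BJ)/def2-SVP in the gas phase, in electronic energy, above the reactant at its lowest located minimum. The series closes with a barrier of 20.9 kcal/mol at PBE0-D3(BJ)/def2-TZVP//B3LYP-D3(BJ)/def2-SVP in the gas phase, in electronic energy, above the reactant at its lowest located minimum. Which of these values is right stays an open question in this discussion, and each belongs to this one saddle point.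

The energy of the step as a whole remains to be stated, for the sulfenic acid `CC(C)(C)SO` and the thiocarbonyl compound `S=Cc1cccnc1` against the reactant `CC(C)(C)[S@@](=O)SCc1cccnc1`. The level of the optimisation gives a 14.7 kcal/mol reaction energy at B3LYP-D3(BJ)/def2-SVP in the gas phase, in electronic energy, between the separate, relaxed molecules of the two sides. Next in the series stands a 5.9 kcal/mol reaction energy at B3LYP/def2-SVP//B3LYP-D3(BJ)/def2-SVP in the gas phase, in electronic energy, between the separate, relaxed molecules of the two sides. The two levels that share a basis set come next, the first with a 9.0 kcal/mol reaction energy at M06-2X/6-311+G(d,p)//B3LYP-D3(BJ)/def2-SVP in the gas phase, in electronic energy, between the separate, relaxed molecules of the two sides. The second has a 10.4 kcal/mol reaction energy at ωB97X-D/6-311+G(d,p)//B3LYP-D3(BJ)/def2-SVP in the gas phase, in electronic energy, between the separate, relaxed molecules of the two sides. The series ends with a 23.8 kcal/mol reaction energy at PBE0-D3(BJ)/def2-TZVP//B3LYP-D3(BJ)/def2-SVP in the gas phase, in electronic energy, between the separate, relaxed molecules of the two sides. Outside that comparison, for steps of this kind the more reliable ωB97M-V/def2-TZVP puts the reaction energy about 9 kcal/mol higher than ωB97X-D/6-311+G(d,p) does, which would make it about +19 kcal/mol for this step. ωB97M-V/def2-TZVP also gives this step a barrier of 24.6 kcal/mol.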